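Which bonds have to be made and broken in `c1cc([C:2](/[CH:5]=[CH:4]\[CH:11]=[CH2:9])=[CH:10]/[CH:6]=[CH2:1])co1>>c1cc([C:2]2=[CH:5]/[CH:4]=[CH:11]\[CH2:9][CH2:1]/[CH:6]=[CH:10]\2)co1`? C9-C1 forms, joining the two ends of the chain. Nothing has to be broken outright. The chain runs through C9, C11, C4, C5, C2, C10, C6 and C1, with the oxygen ring bonded to C2. C9-C11 drops to a single bond. C4-C5 drops to a single bond. C2-C10 drops to a single bond. C6-C1 drops to a single bond. C11-C4 rises to a double bond. C5-C2 rises to a double bond. C10-C6 rises to a double bond. The product holds an eight-membered ring.

As drawn, from left to right, this step is an 8 pi electrocyclic ring closure of an octatetraene. The barrier is counted from the lowest conformer of the tetraene; the reactant end of the computed path is a coiled form of the chain that lies above that conformer, so a height counted from that end is smaller and is not the barrier of the reaction.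

I fix the structures next. The saddle point and the minima on both sides were optimised at B3LYP-D3(BJ)/def2-SVP in the gas phase. Every other level I take up is a single point on those geometries. How high is the barrier? What is the reaction energy? How far do these numbers differ from level to level?

What follows is electronic energy at B3LYP-D3(BJ)/def2-SVP in the gas phase, with each barrier counted from the reactant at its lowest located minimum, wherever nothing else is named. I begin with the level of the geometries. The closure faces a barrier of 13.2 kcal/mol in electronic energy above the reactant at its lowest located minimum at B3LYP-D3(BJ)/def2-SVP in the gas phase. The step ends with a reaction energy of -14.0 kcal/mol in electronic energy between the reactant and the product, each at its lowest located minimum at B3LYP-D3(BJ)/def2-SVP in the gas phase.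

Now I keep the functional and change the basis set, which brings me to B3LYP-D3(BJ)/def2-TZVP. Here the closure faces a barrier of 14.7 kcal/mol in electronic energy above the reactant at its lowest located minimum at B3LYP-D3(BJ)/def2-TZVP//B3LYP-D3(BJ)/def2-SVP in the gas phase. With B3LYP-D3(BJ)/def2-SVP as the reference, B3LYP-D3(BJ)/def2-TZVP//B3LYP-D3(BJ)/def2-SVP gives a barrier, counted from the reactant at its lowest located minimum, that is 1.5 kcal/mol higher, in electronic energy in the gas phase. For the whole step I get a reaction energy of -10.3 kcal/mol in electronic energy between the reactant and the product, each at its lowest located minimum at B3LYP-D3(BJ)/def2-TZVP//B3LYP-D3(BJ)/def2-SVP in the gas phase.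

I turn to another functional, starting with M06-2X/6-31G(d). This single point has a barrier of 15.7 kcal/mol in electronic energy above the reactant at its lowest located minimum at M06-2X/6-31G(d)//B3LYP-D3(BJ)/def2-SVP in the gas phase. With B3LYP-D3(BJ)/def2-SVP as the reference, M06-2X/6-31G(d)//B3LYP-D3(BJ)/def2-SVP gives a barrier, counted from the reactant at its lowest located minimum, that is 2.5 kcal/mol higher, in electronic energy in the gas phase. The step comes out with a reaction energy of -17.1 kcal/mol in electronic energy between the reactant and the product, each at its lowest located minimum at M06-2X/6-31G(d)//B3LYP-D3(BJ)/def2-SVP in the gas phase.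

I stay with that functional and take M06-2X/def2-TZVP. The saddle point now stands at a barrier of 17.7 kcal/mol in electronic energy above the reactant at its lowest located minimum at M06-2X/def2-TZVP//B3LYP-D3(BJ)/def2-SVP in the gas phase. With B3LYP-D3(BJ)/def2-SVP as the reference, M06-2X/def2-TZVP//B3LYP-D3(BJ)/def2-SVP gives a barrier, counted from the reactant at its lowest located minimum, that is 4.5 kcal/mol higher, in electronic energy in the gas phase. The two ends of the step are separated by a reaction energy of -14.0 kcal/mol in electronic energy between the reactant and the product, each at its lowest located minimum at M06-2X/def2-TZVP//B3LYP-D3(BJ)/def2-SVP in the gas phase.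

One functional remains, and I start it with ωB97X-D/6-311+G(d,p). The closure faces a barrier of 17.2 kcal/mol in electronic energy above the reactant at its lowest located minimum at ωB97X-D/6-311+G(d,p)//B3LYP-D3(BJ)/def2-SVP in the gas phase. With B3LYP-D3(BJ)/def2-SVP as the reference, ωB97X-D/6-311+G(d,p)//B3LYP-D3(BJ)/def2-SVP gives a barrier, counted from the reactant at its lowest located minimum, that is 4.0 kcal/mol higher, in electronic energy in the gas phase. For the whole step I note a reaction energy of -15.8 kcal/mol in electronic energy between the reactant and the product, each at its lowest located minimum at ωB97X-D/6-311+G(d,p)//B3LYP-D3(BJ)/def2-SVP in the gas phase.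

My final single point is ωB97X-D/def2-TZVP. It places the saddle point at a barrier of 17.6 kcal/mol in electronic energy above the reactant at its lowest located minimum at ωB97X-D/def2-TZVP//B3LYP-D3(BJ)/def2-SVP in the gas phase. With B3LYP-D3(BJ)/def2-SVP as the reference, ωB97X-D/def2-TZVP//B3LYP-D3(BJ)/def2-SVP gives a barrier, counted from the reactant at its lowest located minimum, that is 4.4 kcal/mol higher, in electronic energy in the gas phase. The step closes with a reaction energy of -15.3 kcal/mol in electronic energy between the reactant and the product, each at its lowest located minimum at ωB97X-D/def2-TZVP//B3LYP-D3(BJ)/def2-SVP in the gas phase.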